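`FC(F)[CH2:3][OH:8].CC[N:1]=[C:4](C)C>>FC(F)[CH:3]=[O:8].CC[NH:1][CH:4](C)C`

`FC(F)[CH2:3][OH:8].C[C:4](C)=[N:1]c1ccccc1Cl>>FC(F)[CH:3]=[O:8].C[CH:4](C)[NH:1]c1ccccc1Cl`

The two reactions drawn here belong to one class: read from left to right, each is an uncatalysed transfer of two hydrogens from an alcohol to an imine.

One swap separates the two drawings: the group on N1 is an ethyl chain in the ethyl member and a 2-chlorophenyl ring in the 2-chlorophenyl member. Everything else is identical. The alcohol is a fluorinated ethanol: C3 carries O8, H3 and a difluoromethyl group, and H8 stands on O8. The imine has a double bond between N1 and C4, and C4 also carries two methyl groups.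

The bond changes are shared by both members. H3-C4 forms and H8-N1 forms; H3-C3 breaks and O8-H8 breaks. C3-O8 rises to a double bond and C4-N1 drops to a single bond.

The varied group is bonded directly to N1, an atom that takes on a new bond to a hydrogen, and it stands one atom away from C4. In the ethyl member, the methylene carbon of the chain is the atom bonded to N1. In the 2-chlorophenyl member, a ring carbon is bonded to N1, and the chlorine stands on the neighbouring ring carbon, outside the set of reacting atoms.

Both members give difluoroacetaldehyde as one product. The other product is a secondary amine: N1 carries the former H8, the varied group and C4, and C4 is now the central carbon of an isopropyl group.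

Which barrier is the lower is said only for gaps over 1.0 kcal/mol; every barrier below is an electronic energy in the gas phase; a barrier means, for both members, the height above the separated molecules; no structure is optimised anew for either level: the geometries are those of B3LYP-D3(BJ)/def2-SVP.

For the ethyl member the barrier at B3LYP-D3(BJ)/def2-SVP is 13.3 kcal/mol, for the 2-chlorophenyl member it is 16.4 kcal/mol, a gap of 3.1 kcal/mol with the ethyl member as the lower.

At B3LYP-D3(BJ)/def2-TZVP, the ethyl member has a barrier of 19.8 kcal/mol and the 2-chlorophenyl member one of 24.5 kcal/mol; the gap is 4.7 kcal/mol, and the lower barrier is the ethyl member's.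

The barriers move by +6.5 kcal/mol for the ethyl member and by +8.1 kcal/mol for the 2-chlorophenyl member between B3LYP-D3(BJ)/def2-SVP and B3LYP-D3(BJ)/def2-TZVP; taken as the 2-chlorophenyl member's barrier less the ethyl member's, the gap is +3.1 kcal/mol at B3LYP-D3(BJ)/def2-SVP and +4.7 kcal/mol at B3LYP-D3(BJ)/def2-TZVP, a move of 1.6 kcal/mol.

Across 192 counted pairs of 189 reactions in this class, a single barrier moves by a median of 5.8 kcal/mol, the gap of a pair by a median of 0.3 kcal/mol, signs left aside; eight of ten gaps stay within 0.8 kcal/mol; where the gap is called at B3LYP-D3(BJ)/def2-SVP, in 103 pairs, the order holds at B3LYP-D3(BJ)/def2-TZVP in 87, turns in none and is too close to call in 16; this pair is among those counted.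

As for a further pair of this class, what the gap is at B3LYP-D3(BJ)/def2-SVP serves as the estimate at B3LYP-D3(BJ)/def2-TZVP, and eight of ten stay within 0.8 kcal/mol of that; a barrier by itself moves by 5.8 kcal/mol in the median, at least twice as far as a gap (0.3 kcal/mol); what is counted is what the change of level does to a pair's gap, not the error of either level.

This pair's gap moves by 1.6 kcal/mol, beyond the allowance of 0.8 kcal/mol; the order of the two holds, with the ethyl member the lower at B3LYP-D3(BJ)/def2-SVP as at B3LYP-D3(BJ)/def2-TZVP.

How often such an estimate holds was counted on some computed cases of the class; for further cases it may hold less often.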